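`C[N+:7]([BH3-:4])=[C:1](C1CC1)C1CC1`

Two cyclopropyl rings sit on C1 and a methyl group sits on N7 in the reaction as drawn, `C[N+:7]([BH3-:4])=[C:1](C1CC1)C1CC1>>C[N:7]([BH2:4])[CH:1](C1CC1)C1CC1`. N7 is also bonded to B4, which carries three hydrogens, H4 among them. As drawn, from left to right, this step is a hydride shift from boron to carbon in the Lewis adduct of a borane and an imine. The step starts from the Lewis adduct of the borane and the imine, and the B-N bond stays; the saddle point and the path are computed here for that adduct alone, in the gas phase. C1 is the carbon end of the double bond C1-N7 and carries no hydrogen of its own. The formal charges stand on the neighbouring pair of atoms: positive on N7, negative on B4. N7 lies between B4, which holds H4, and C1, which receives it. The B4-H4 bond breaks and the H4-C1 bond forms. C1-N7 drops to a single bond. The product, `[BH2:4][N:7](C)[CH:1](C1CC1)C1CC1`, carries no formal charges: C1 now bears the former H4 as its fourth substituent, N7 has three single bonds, and B4 keeps two hydrogens. Gas phase, electronic energies, barriers from the reactant at its lowest located minimum; the geometries come from B3LYP-D3(BJ)/def2-SVP. 24.5 kcal/mol at B3LYP/def2-SVP, 24.1 kcal/mol at B3LYP-D3(BJ)/def2-SVP: this step's barrier moves by -0.4 kcal/mol between the two. Computed alike, 108 steps of its class show a median move of 0.0 kcal/mol; the middle eight tenths reach from -0.5 kcal/mol to +0.6 kcal/mol: this step lies inside that span. A small median move, 0.0 kcal/mol: the allowance is what to mind; take what B3LYP/def2-SVP gives for the barrier of a next step computed alike, add the class's median, and the result estimates the B3LYP-D3(BJ)/def2-SVP barrier within an allowance of 0.6 kcal/mol: no fewer than eight of ten counted steps lay within the allowance. Left as they are, this step's two barriers are 0.4 kcal/mol apart; the sum with the median, 24.5 kcal/mol, is 0.4 kcal/mol off, within the allowance. This step is itself among the 108 steps counted.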